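Exam question: follow the reaction `CC[C:5](C)=[N+:7]=[N-:8].FC[C:6]#[CH:9]>>CC[C@@:5]1(C)[N:7]=[N:8][CH:9]=[C:6]1CF` along its path, and state where its transition state lies and how high its barrier is.

Start from the two structures. In `CC[C:5](C)=[N+:7]=[N-:8]` the reacting carbon C5 carries an ethyl group and a methyl group and is double-bonded to N7, which bears the formal positive charge, while the terminal N8 bears the formal negative charge. In `FC[C:6]#[CH:9]` the alkyne carbon C6 carries a fluoromethyl group, so the fluorine stands one carbon away from C6, and the other alkyne carbon, C9, is the terminal end of the triple bond and carries one hydrogen. Neither C5 nor C6 carries a hydrogen. N7 and N8 carry no substituent in any of the three structures.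

The drawn product, `CC[C@@:5]1(C)[N:7]=[N:8][CH:9]=[C:6]1CF`, holds a five-membered ring. Going round it, one meets C5, N7, N8, C9 and C6. C5 keeps its ethyl and methyl groups, and C6 keeps the fluoromethyl group. C5 is a stereocentre in the drawn product, with the ethyl group, the methyl group, N7 and C6 as its four substituents. The formal charges on N7 and N8 are gone. Two bonds form: C5-C6 and N8-C9. C5-N7 drops to a single bond, and C6-C9 drops to a double bond.

The step drawn here, read from left to right, is a 1,3-dipolar cycloaddition of a diazo compound to an alkyne.

Unless something else is named, an energy here is an electronic energy at B3LYP-D3(BJ)/def2-SVP in the gas phase and a barrier is counted from the complex of the two partners. The bond orders are of Wiberg's kind, in the IAO basis. Along the path the bonds change in one stage.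

Where does the transition state lie? The transition state comes at 33% of the stretch of the path in which the bonds change. C5 and C6 on one side and N8 and C9 on the other are the atoms to look at there: at 33% of the stretch of the path in which the bonds change, the electronic energy at B3LYP-D3(BJ)/def2-SVP in the gas phase is 12.8 kcal/mol above the complex of the two partners, with C5-C6 at 2.34 Å (bond order 0.26), N8-C9 at 2.25 Å (0.28).

How high is the barrier? The calculation finds a barrier that comes to 12.8 kcal/mol above the complex of the two partners, in electronic energy at B3LYP-D3(BJ)/def2-SVP in the gas phase. Beside it stands a barrier that comes to 14.3 kcal/mol above the complex of the two partners, in electronic energy at ωB97M-V/def2-TZVP//B3LYP-D3(BJ)/def2-SVP in the gas phase.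

Does the transition state count as early or late? At the transition state the two forming bonds stand, on average, at 25% of their change in bond order; under 40% counts as early and over 60% as late, so it is early; the per cent of the stretch measures something else, the place on the way.

Turning again to the pairs C5 and C6, and N8 and C9, at 100% of the stretch of the path in which the bonds change, the electronic energy at B3LYP-D3(BJ)/def2-SVP in the gas phase is 42.0 kcal/mol below the complex of the two partners, with C5-C6 at 1.61 Å (bond order 0.94), N8-C9 at 1.50 Å (1.04).

The point at 100% of that stretch is not the path's end: its energy stands 11.7 kcal/mol above the minimum at the product end of the path. In the calculation the step has a -53.7 kcal/mol reaction energy between the minima at the two ends of the path, in electronic energy at B3LYP-D3(BJ)/def2-SVP in the gas phase.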